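`FC(F)[C:8]1=[CH:4][CH2:11][CH:5]=[CH:2][CH2:10]1`

A difluoromethyl group sits on the ring carbon C8, and C8 is bonded directly to the reacting methylene carbon C10, in the reaction `FC(F)[C:8]1=[CH:4][CH2:11][CH:5]=[CH:2][CH2:10]1>>FC(F)[c:8]1[cH:4][cH:11][cH:5][cH:2][cH:10]1.[H][H]`. As drawn, from left to right, this step is a loss of dihydrogen from a cyclohexa-1,4-diene to an arene. The reactant `FC(F)[C:8]1=[CH:4][CH2:11][CH:5]=[CH:2][CH2:10]1` is a six-membered carbon ring; followed around, its atoms are C8, C4, C11, C5, C2 and C10. It holds two double bonds, C4-C8 and C2-C5, and two methylene carbons, C11 and C10. These two carbons stand across the ring from each other, with C4 and C8 on one side and C5 and C2 on the other. C11 bears H11 and a second hydrogen; C10 bears H10 and a second hydrogen. C4, C5 and C2 each bear one hydrogen, while C8 bears the difluoromethyl group and no hydrogen. The two reacting methylene carbons thus have different surroundings as drawn: both neighbours of C11, C4 and C5, carry a hydrogen, whereas the neighbours of C10 are C2, with its hydrogen, and C8, with the difluoromethyl group. The fluorine atoms are attached to the carbon of that group, outside the ring, and none of its bonds is among those that change.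

Two bonds break, H11-C11 and C10-H10, and one bond forms, H11-H10, which gives the second product, `[H][H]`. Within the ring, C11-C4, C11-C5, C8-C10 and C10-C2, single as drawn in the reactant, gain double-bond character, and C4-C8 and C2-C5 lose double-bond character in the same step. What is new in `FC(F)[c:8]1[cH:4][cH:11][cH:5][cH:2][cH:10]1` is the benzene ring, in which C11 and C10 each bear one hydrogen.

B3LYP-D3(BJ)/def2-SVP, gas phase, for energies, geometries and harmonic frequencies alike; in this class one molecule passes through the saddle point, and both barriers count from the reactant at its lowest located minimum. The energy that vibrations keep at absolute zero, the zero-point energy, differs between starting point and saddle point: that difference is added. In electronic energy 48.1 kcal/mol, with zero-point energy 43.6 kcal/mol: this reaction's correction comes to -4.5 kcal/mol. Four in five of 74 counted reactions of the class show a correction from -5.0 kcal/mol to -4.4 kcal/mol, median -4.6 kcal/mol. For a further reaction of the class: its electronic barrier less 4.6 kcal/mol, margin 0.4 kcal/mol: enough in at least four of five counted reactions. Here: 48.1 kcal/mol less 4.6 kcal/mol leaves 43.5 kcal/mol, against 43.6 kcal/mol computed: 0.1 kcal/mol apart, inside the margin.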